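Trust nothing yet. Begin at the reactant end of the path, before any bond has started to change, with the two molecules as drawn: `F[C:9][F:6].CC(C)(Oc1ccccc1)[C:5]#[CH:3]>>CC(C)(Oc1ccccc1)[C:5]1=[CH:3][C@@:9]1(F)[F:6]`. One partner is a single carbon, C9, carrying two fluorine atoms, one of them F6, and nothing else. The other has a triple bond between C3 and C5. C3 is the terminal carbon and bears one hydrogen. C5 is bonded to a carbon that holds two methyl groups and an oxygen, and that oxygen is bonded to a phenyl ring. The step drawn here, read from left to right, is an addition of a singlet carbene to an alkyne (a cyclopropene forms).

The right-hand side of the drawing holds a three-membered ring with one double bond in it. Check the atoms one by one: C9 is bonded to C3 and to C5 there, and it still holds both fluorine atoms. The methyl groups, the oxygen and the phenyl ring are drawn alike on both sides. So two bonds form, C9-C3 and C9-C5, and none is drawn as breaking. C3-C5, triple on the left, is drawn double on the right. A drawing is only a claim about the two ends, though: it gives no height and no place for the saddle point between them.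

Before any figure is admitted, its terms have to be stated. The level is B3LYP-D3(BJ)/def2-SVP in the gas phase and the energies are given in electronic energy, unless something else is named; a barrier is counted from the complex of the two partners. Charges are IAO charges and bond orders are Wiberg bond orders in the IAO basis.

Start with C9: where does it stand relative to C3 and C5 at the opening of the stretch? At 3% of the stretch of the path in which the bonds change the electronic energy at B3LYP-D3(BJ)/def2-SVP in the gas phase is 2.2 kcal/mol above the complex of the two partners, with C9-C3 at 2.63 Å (bond order 0.06), C9-C5 at 2.91 Å (0.06). The atoms to keep in view remain C9, C3 and C5.

Where along the way does the transition state lie? The transition state comes at 39% of the stretch of the path in which the bonds change. Judged by how far the bond changes have come at the transition state, 38% on average (under 40% early, over 60% late), the transition state is early; the per cent of the stretch says where it lies on the way, which is another measure.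

How high is the pass that C9 has to cross? The calculation arrives at a barrier in electronic energy above the complex of the two partners at B3LYP-D3(BJ)/def2-SVP in the gas phase that comes to 8.4 kcal/mol. Right beside it stands a barrier in electronic energy above the complex of the two partners at ωB97M-V/def2-TZVP//B3LYP-D3(BJ)/def2-SVP in the gas phase that comes to 15.5 kcal/mol. The path runs in one stage.

Now the two new bonds once more: what lengths and orders do C9-C3 and C9-C5 have at the last point on offer? At 97% of the stretch of the path in which the bonds change the electronic energy at B3LYP-D3(BJ)/def2-SVP in the gas phase is 24.5 kcal/mol below the complex of the two partners, with C9-C3 at 1.42 Å (bond order 1.06), C9-C5 at 1.72 Å (0.84). The point at 97% of that stretch is not the path's end: its energy stands 29.4 kcal/mol above the minimum at the product end of the path. The step carries a -53.9 kcal/mol reaction energy in electronic energy between the minima at the two ends of the path at B3LYP-D3(BJ)/def2-SVP in the gas phase.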